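The bonds to be made and broken carry their atom labels in the reaction as drawn: `[CH3:9][OH:7].C/[CH:2]=[N:4]/C>>[CH2:9]=[O:7].C[CH2:2][NH:4]C`. As drawn, from left to right, this step is an uncatalysed transfer of two hydrogens from an alcohol to an imine.

Two bonds form, H9-C2 and H7-N4, and two break, H9-C9 and O7-H7. The alcohol `[CH3:9][OH:7]` is methanol. Its carbon, C9, bears three hydrogens, one of them H9, and is joined by a single bond to O7, which bears H7. The imine `C/[CH:2]=[N:4]/C` has a double bond between C2 and N4. C2 bears a methyl group and one hydrogen, and N4 bears a methyl group and no hydrogen. Neither molecule contains a ring, and all the species drawn are neutral.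

H9 is bound to C9 on the left of the arrow and to C2 on the right. H7 is bound to O7 on the left and to N4 on the right. The hydrogen taken from carbon therefore ends on carbon, and the hydrogen taken from oxygen ends on nitrogen. C9-O7 rises to a double bond, and C2-N4 drops to a single bond. The other two hydrogens on C9 and both methyl groups keep their bonds throughout.

The products are formaldehyde, `[CH2:9]=[O:7]`, and the secondary amine `C[CH2:2][NH:4]C`. In formaldehyde, C9 now bears two hydrogens and a double bond to O7, and O7 bears no hydrogen. In the amine, C2 now bears two hydrogens and its methyl group, which makes an ethyl group on nitrogen, and N4 now bears the former H7 beside its two carbon neighbours.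

Counted from the separated molecules; in this class two molecules meet at the saddle point; all at B3LYP-D3(BJ)/def2-SVP in the gas phase, the geometries and harmonic frequencies too. The energy that vibrations keep at absolute zero, the zero-point energy, differs between starting point and saddle point: that difference is added. The barrier goes from 19.9 kcal/mol in electronic energy to 18.9 kcal/mol with zero-point energy: by -1.0 kcal/mol. Over 76 counted reactions of the class: a median of -1.3 kcal/mol, -2.0 kcal/mol to -0.7 kcal/mol for four in five. A margin of 0.7 kcal/mol around the electronic barrier less 1.3 kcal/mol took in at least four in five of these reactions: keep it for a further reaction. Here: 19.9 kcal/mol less 1.3 kcal/mol leaves 18.6 kcal/mol, against 18.9 kcal/mol computed: 0.3 kcal/mol apart, inside the margin. With the geometries unchanged, a better level, ωB97M-V/def2-TZVP, gives this step an electronic barrier of 30.3 kcal/mol.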